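In `C[Si](C)(C)O[C-:1]([CH:7]=[CH2:9])[N+:8]#[C:3]C>>C[Si](C)(C)O[C:1]1=[CH:7][CH2:9][C:3](C)=[N:8]1` exactly one bond has to be made, C3-C9, and none has to be broken. C3 carries a methyl group and is triple-bonded to N8, which in turn is joined to C1. C1 carries the trimethylsilyloxy group and a vinyl group, whose inner carbon is C7 and whose methylene end is C9. The formal charges stand on C1, negative, and on N8, positive. Read atom by atom, the chain runs C9, C7, C1, N8, C3, and the new bond joins its two ends. Both C3 and C9 are carbon atoms, so the new bond is a carbon-carbon bond. The product `C[C:3]1=[N:8][C:1](O[Si](C)(C)C)=[CH:7][CH2:9]1` holds a five-membered ring and carries no formal charges. In that drawing C7-C9 drops to a single bond, C3-N8 drops to a double bond and C1-C7 rises to a double bond. C1-N8 is drawn single on both sides. C7 carries one hydrogen on both sides, and C9 carries two. The trimethylsilyloxy group stands on C1 on both sides, and the methyl group stays on C3. The step drawn here, read from left to right, is a 1,5-electrocyclisation of a C-vinyl nitrile ylide.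

What the drawing leaves open is the course of the energy and of C3-C9 along the path. In this account, by bond order is meant the Wiberg bond order in the IAO basis, by charge the IAO charge. For the path, energies are given in electronic energy at B3LYP-D3(BJ)/def2-SVP in the gas phase, unless something else is named, and a barrier is counted from the minimum at the reactant end of the path. The atoms to watch are C3 and C9, the two ends of the chain. At 1% of the stretch of the path in which the bonds change the electronic energy at B3LYP-D3(BJ)/def2-SVP in the gas phase is 5.8 kcal/mol above the minimum at the reactant end of the path, with C3-C9 at 2.88 Å (bond order 0.13). Where does the transition state lie? The transition state lies at 34% of the stretch of the path in which the bonds change. How far has the bond change come there? Judged by how far the bond change has come at the transition state, 23% (under 40% early, over 60% late), the transition state is early; the per cent of the stretch says where it lies on the way, which is another measure. How high is the barrier of this step? The climb comes out as a barrier in electronic energy above the minimum at the reactant end of the path at B3LYP-D3(BJ)/def2-SVP in the gas phase that comes to 9.3 kcal/mol, beside a barrier in electronic energy above the minimum at the reactant end of the path at ωB97M-V/def2-TZVP//B3LYP-D3(BJ)/def2-SVP in the gas phase that comes to 7.5 kcal/mol. Where does C3-C9 reach half of its change? C3-C9 reaches half of its change at 54% of the stretch of the path in which the bonds change. As for the course of the bonds, along the path the bonds change in one stage. C3 and C9 are the atoms to look at once more. At 99% of the stretch of the path in which the bonds change the electronic energy at B3LYP-D3(BJ)/def2-SVP in the gas phase is 34.8 kcal/mol below the minimum at the reactant end of the path, with C3-C9 at 1.67 Å (bond order 0.96). The point at 99% of that stretch is not the path's end: its energy stands 13.4 kcal/mol above the minimum at the product end of the path. The step has a reaction energy in electronic energy between the minima at the two ends of the path at B3LYP-D3(BJ)/def2-SVP in the gas phase that comes to -48.2 kcal/mol. B3LYP-D3(BJ)/def2-SVP puts this step's reaction energy too high: on the same geometries ωB97M-V/def2-TZVP gives -55.6 kcal/mol.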